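Start with what sits on the reacting atoms in `C[C@:1]1(CC#N)[CH:4]=[CH:8][O:7]1>>C/[C:1](CC#N)=[CH:4]/[CH:8]=[O:7]`: C1 carries a methyl group and a methylene that leads on to a cyano group, C4 and C8 carry one hydrogen each, and O7 carries nothing beyond its two ring bonds.

The step drawn here, read from left to right, is a four-electron ring opening of a 2H-oxete.

The reactant is a four-membered ring of three carbons and one oxygen. Going round it: C1 is joined to C4, C4 to C8 by the ring's double bond, C8 to O7, and O7 back to C1. C1 is the one saturated ring atom. With the methyl group, the cyanomethyl arm, C4 and O7 on it, C1 holds four different groups, and the drawing gives it a defined configuration, so a single enantiomer enters the step. O7 stands between C1 and C8, bonded to each carbon by a single bond. The cyano group lies outside the ring, one methylene away from C1, and it stands unchanged on both sides of the arrow, as does the methyl group.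

All four bonds that change lie in the ring. O7-C1 breaks. O7-C8 rises to a double bond. C4-C1 rises to a double bond. C8-C4 drops to a single bond. No bond forms between atoms that are unbonded in the reactant.

The product is an isomer of the reactant: an open chain with no ring, ending in an aldehyde. C8 now bears O7 as its carbonyl oxygen, and C1 and C4 share the new carbon-carbon double bond. C1 has three neighbours, so its configuration is gone. The new double bond has a defined geometry as drawn, with the methyl group and C8 on opposite sides of it.

Counted from the reactant at its lowest located minimum; in this class one molecule passes through the saddle point; all at B3LYP-D3(BJ)/def2-SVP, geometries and harmonic frequencies too, as an ideal gas at 298.15 K and 1 atm. From electronic to Gibbs free energy a barrier adds three changes: zero-point energy, thermal enthalpy, and entropy times minus the temperature. This reaction's barrier: 25.8 kcal/mol in electronic energy, 23.6 kcal/mol in free energy; the correction is -2.2 kcal/mol. One molecule keeps its translation and nearly all its rotation: the entropy term alone comes to -0.5 kcal/mol. Four in five of 212 counted reactions of the class show a correction from -2.6 kcal/mol to -1.0 kcal/mol, median -1.9 kcal/mol; here it lies inside that range. For a further reaction of the class: its electronic barrier less 1.9 kcal/mol, margin 0.9 kcal/mol: enough in at least four of five counted reactions. Here: 25.8 kcal/mol less 1.9 kcal/mol leaves 23.9 kcal/mol, against 23.6 kcal/mol computed: 0.3 kcal/mol apart, inside the margin.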